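`Cl[C:9]#[N+:8][N-:3]c1ccccc1.C/[CH:7]=[CH:2]/CO`

Start with the groups. Chlorine sits on C9 and a phenyl ring on N3, with N8 between those two atoms. On the alkene, C7 carries a methyl group and C2 a hydroxymethyl group. Drawn out, the step is `Cl[C:9]#[N+:8][N-:3]c1ccccc1.C/[CH:7]=[CH:2]/CO>>C[C@@H:7]1[N:3](c2ccccc2)[N:8]=[C:9](Cl)[C@H:2]1CO`. The new bonds are C9-C2 and N3-C7, while C2-C7 drops to a single bond and N8-C9 drops from a triple to a double bond. The product is a five-membered ring. The step drawn here, read from left to right, is a 1,3-dipolar cycloaddition of a nitrile imine to an alkene.

From the structures one would expect the dipole to be a high-energy species. The forecaster reasoned that trading its cumulated pi system and charge separation for two new sigma bonds and a ring would release energy. The forecaster argued that the phenyl group and the chlorine would temper the dipole, and that this would trim the release and lift the barrier a little. It reasoned that the methyl and hydroxymethyl groups would resist the approach and add to the barrier. It thought the hydroxyl group might lean toward the nitrogen and take a small bite out of the barrier.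

Now for a number, and first its terms. The setting, unless another is named: electronic energy, ωB97M-V/def2-TZVP//B3LYP-D3(BJ)/def2-SVP, the gas phase, with a barrier measured from the separated molecules. The calculation arrives at a 2.8 kcal/mol barrier at ωB97M-V/def2-TZVP//B3LYP-D3(BJ)/def2-SVP in the gas phase, in electronic energy, above the separated molecules. The blind forecast of 13.0 kcal/mol for the barrier in electronic energy above the separated molecules at ωB97M-V/def2-TZVP//B3LYP-D3(BJ)/def2-SVP in the gas phase proved 10.2 kcal/mol too high.

The same saddle point can be quoted in other kinds of energy. Zero-point energy brings a 3.5 kcal/mol barrier at ωB97M-V/def2-TZVP//B3LYP-D3(BJ)/def2-SVP in the gas phase, in electronic energy with zero-point energy, above the separated molecules. Enthalpy gives a 3.2 kcal/mol barrier at ωB97M-V/def2-TZVP//B3LYP-D3(BJ)/def2-SVP in the gas phase, in enthalpy, above the separated molecules. Free energy comes out as a 15.6 kcal/mol barrier at ωB97M-V/def2-TZVP//B3LYP-D3(BJ)/def2-SVP in the gas phase, in free energy (harmonic, 1 atm), above the separated molecules.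

The treatment after Grimme gives each vibration an entropy between that of a harmonic oscillator and that of a free rotor, closer to the rotor the softer the vibration, while zero-point energy and enthalpy stay harmonic. That treatment yields a 16.9 kcal/mol barrier at ωB97M-V/def2-TZVP//B3LYP-D3(BJ)/def2-SVP in the gas phase, in free energy (low modes after Grimme, 1 atm), above the separated molecules. Changing the standard state leaves a 13.7 kcal/mol barrier at ωB97M-V/def2-TZVP//B3LYP-D3(BJ)/def2-SVP in the gas phase, in free energy (harmonic, 1 M), above the separated molecules. The same change on the Grimme side leaves a 15.0 kcal/mol barrier at ωB97M-V/def2-TZVP//B3LYP-D3(BJ)/def2-SVP in the gas phase, in free energy (low modes after Grimme, 1 M), above the separated molecules.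

So far the count has started from the separated molecules. The other start is the complex of the two partners. From there the saddle point stands at a 9.9 kcal/mol barrier at ωB97M-V/def2-TZVP//B3LYP-D3(BJ)/def2-SVP in the gas phase, in electronic energy, above the complex of the two partners. Free energy from the same start gives an 11.7 kcal/mol barrier at ωB97M-V/def2-TZVP//B3LYP-D3(BJ)/def2-SVP in the gas phase, in free energy (harmonic, 1 atm), above the complex of the two partners.

The gap between the two starting points can also be read on its own. Counted from the complex of the two partners the barrier in electronic energy at B3LYP-D3(BJ)/def2-SVP in the gas phase is 9.4 kcal/mol higher than counted from the separated molecules. The depth of the complex is no sharp number here: in a double-zeta basis close partners borrow each other's basis functions, and that lowers both the complex and the transition state by a few kcal/mol against the separated molecules.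

Now the product end. The blind forecast of -50.0 kcal/mol for the reaction energy in electronic energy between the separate, relaxed molecules of the two sides at ωB97M-V/def2-TZVP//B3LYP-D3(BJ)/def2-SVP in the gas phase proved 28.3 kcal/mol too high. The calculation has a reaction energy of -78.3 kcal/mol at ωB97M-V/def2-TZVP//B3LYP-D3(BJ)/def2-SVP in the gas phase, in electronic energy, between the separate, relaxed molecules of the two sides. The path itself shows a reaction energy of -69.8 kcal/mol at ωB97M-V/def2-TZVP//B3LYP-D3(BJ)/def2-SVP in the gas phase, in electronic energy, between the minima at the two ends of the path. The same path carries a reaction energy of -62.6 kcal/mol at B3LYP-D3(BJ)/def2-SVP in the gas phase, in electronic energy, between the minima at the two ends of the path.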